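`CC[C:6](=O)[O:3]/[CH:9]=[N:1]/C`

Read from the structures, C6 carries an ethyl group and a carbonyl oxygen, and N1 carries a methyl group, in the step drawn as `CC[C:6](=O)[O:3]/[CH:9]=[N:1]/C>>CC[C:6](=O)[N:1](C)[CH:9]=[O:3]`. The step drawn here, read from left to right, is a Mumm rearrangement. The reactant is an open chain in which C6, the carbon of a propanoyl group, is joined through O3 to C9. C9 carries one hydrogen and a double bond to N1, whose two neighbours are C9 and the methyl carbon. The product is an imide: N1 carries three carbon substituents, namely the methyl carbon, C6 and C9. C9 is a formyl carbon there, bearing its hydrogen and O3, and O3 has C9 as its only neighbour. N1-C6 is the new bond on the product side. O3-C6 breaks. C9-O3 rises to a double bond, and C9-N1 drops to a single bond. The energies are electronic, in the gas phase; each reaction energy is taken between the reactant and the product, each at its lowest located minimum; one set of geometries, optimised at B3LYP-D3(BJ)/def2-SVP, serves both levels. The reaction energy of this step is -20.1 kcal/mol at B3LYP/def2-SVP, -22.0 kcal/mol at B3LYP-D3(BJ)/def2-SVP: a shift of -1.9 kcal/mol. In this class, with 147 steps counted, the shift has a median of -2.5 kcal/mol, eight of ten from -3.3 kcal/mol to -1.1 kcal/mol; among those counted, this step lies inside that span. As to a further step of the class, the class's rule gives that step's reaction energy at B3LYP-D3(BJ)/def2-SVP as the one at B3LYP/def2-SVP less 2.5 kcal/mol, usually to within 1.4 kcal/mol (how far that span reaches from its median); what the margin covers is the shift's spread among the counted steps, not the error of either level. Applied to this step, the rule turns -20.1 kcal/mol into -22.6 kcal/mol (less 2.5 kcal/mol); the value computed at B3LYP-D3(BJ)/def2-SVP is -22.0 kcal/mol, 0.6 kcal/mol away, inside the margin.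

How often such an estimate holds was counted on some computed cases of the class; for further cases it may hold less often.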